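`C/[C:2](O)=[CH:9]/[C:5](O)=[CH:4]\C`

A: Four carbons make the ring in which the bonds change: C2, C9, C5 and C4. In the hydroxy member, `C/[C:2](O)=[CH:9]/[C:5](O)=[CH:4]\C>>C[C:2]1(O)[CH:9]=[C:5](O)[CH:4]1C`, C2-C4 forms and a cyclobutene results.
B: And the other three bonds of that ring?
A: In the drawn structures C5-C4 drops to a single bond, C2-C9 drops to a single bond, and C5-C9 rises to a double bond.
B: What is changed in the second reaction?
A: One group. The amino member, `C/[C:2](N)=[CH:9]/[C:5](O)=[CH:4]\C>>C[C:2]1(N)[CH:9]=[C:5](O)[CH:4]1C`, bears an amino group on C2 where the other bears a hydroxy group. The methyl groups and the hydroxy group on C5 stay as they are.
B: The varied group sits on an atom that takes up a new bond. What does the exchange do to the barrier? How far has C2-C4 come at each saddle point, and what charge sits on its two atoms?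
A: The conventions come before any energy: barriers are counted from the reactant as the data set optimised it on its own; unless something else is named they are given in electronic energy, in the gas phase, at B3LYP-D3/TZVP. The energies are the RGD1 data set's own, at B3LYP-D3/TZVP; the set assigned each saddle point to its reaction with a trained classifier and reports no path followed from any of them at a DFT level; bond orders and charges are ours, at B3LYP-D3(BJ)/def2-SVP on the data set's geometries.
B: Now the two barriers.
A: Computed for the pair, from the amino member to the hydroxy member the barrier in electronic energy at B3LYP-D3/TZVP in the gas phase (above the reactant as the data set optimised it on its own) goes down by 7.7 kcal/mol, from 53.4 kcal/mol to 45.7 kcal/mol.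
B: Then the saddle points. What do the bond orders and charges mean here?
A: For both quantities, bond orders are Wiberg bond orders in the IAO basis and charges are IAO charges, at B3LYP-D3(BJ)/def2-SVP on the data set's geometries.
B: The new bond touches the varied carbon. How far has it changed?
A: For the ring-closing bond, the share of its change in bond order that C2-C4 has made at the transition state of the amino member, 45%, and that at the transition state of the hydroxy member, 47%, are about the same. On the position of the saddle point, the transition state is central in both members.
B: And the carbon that bears the varied group?
A: At that atom, the charge on C2 at the transition state of the hydroxy member, 0.29 e, is more positive than that at the transition state of the amino member, 0.20 e.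
B: Its partner in the new bond is C4, with a methyl group in both members. What charge does it bear?
A: There, the charge on C4 at the transition state of the amino member, -0.28 e, is more negative than that at the transition state of the hydroxy member, -0.25 e.
B: What remains is the product side of each step.
A: For the two cyclobutenes, `CC1C(O)=CC1(C)O` and `CC1C(O)=CC1(C)N`, the reaction energy in electronic energy at B3LYP-D3/TZVP in the gas phase (between the molecules of the two sides, each as the data set optimised it on its own) for the hydroxy member, 9.7 kcal/mol, is lower than that for the amino member, 21.0 kcal/mol.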